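Which bonds have to be broken and made in `CC[n:2]1[n:9][c:1](C)[o:6][c:8]1=O>>CC[N-:2][N+:9]#[C:1]C.O=[C:8]=[O:6]`, and what stands on each side of this step?

The step drawn here, read from left to right, is a loss of carbon dioxide from a 1,3,4-oxadiazol-2(3H)-one to a nitrile imine.

C1-O6 and N2-C8 have to break, and no bond forms between atoms that are unbonded in the reactant. The reactant `CC[n:2]1[n:9][c:1](C)[o:6][c:8]1=O` is a five-membered ring with no formal charge. An ethyl group sits on N2, a methyl group sits on C1, and C8 carries a carbonyl oxygen outside the ring. Cutting the two ring bonds leaves two fragments. One holds C8, O6 and the carbonyl oxygen: this is carbon dioxide, `O=[C:8]=[O:6]`, in which C8-O6 rises to a double bond. The other is the open chain `C[C:1]#[N+:9][N-:2]CC`, which holds C1, N9 and N2. C1-N9 is drawn as a triple bond in this chain. The chain is neutral overall, with a formal positive charge on N9 and a formal negative charge on N2.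

The level is B3LYP-D3(BJ)/def2-SVP in the gas phase, for geometries and harmonic frequencies too; throughout this class one molecule becomes two; a reaction energy here is the product side's energy less the reactant side's, taken between the separate, relaxed molecules of the two sides; each species counts as an ideal gas at 1 atm, 298.15 K. A correction of -16.4 kcal/mol leads from this step's reaction energy of 50.6 kcal/mol in electronic energy to 34.2 kcal/mol in free energy. The entropy term alone comes to -13.7 kcal/mol: two molecules move and turn freely where one did, and what was vibration is now free motion; zero-point energy and thermal enthalpy make up the other -2.7 kcal/mol of the correction. Over 8,144 computed steps of every class in which one molecule becomes two (up to 24 non-hydrogen atoms), the corrections have their median at -15.1 kcal/mol; -17.1 kcal/mol to -13.3 kcal/mol holds four in five; for a similar step of a class not counted here: take 15.1 kcal/mol off its electronic reaction energy; margin 2.0 kcal/mol. The margin is too narrow for some kinds of splitting, though, which take off about 18 kcal/mol. Within the class, over 111 counted steps, the correction has its median at -16.4 kcal/mol; -16.9 kcal/mol to -15.7 kcal/mol holds four of five; the step told here stands inside that range. To estimate the reaction energy in free energy of a further step of this class, take 16.4 kcal/mol off its electronic reaction energy and allow 0.7 kcal/mol, as far as that range reaches from the median; a margin here is on the correction alone, not on the reaction energy's own accuracy. For this step the count of molecules alone leads to 35.5 kcal/mol, the calculation to 34.2 kcal/mol: a gap of 1.3 kcal/mol, inside the count's margin of 2.0 kcal/mol. The class's rule on this step: 50.6 kcal/mol less 16.4 kcal/mol gives 34.2 kcal/mol, which is the computed value to the tenth; of the two the class's rule lands nearer.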